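Question: for the fragmentation `C=[CH:2][CH:4](C)[C:3](=[O:9])[NH:8]C>>C[CH:4]=[C:3]=[O:9].C=[CH:2][NH:8]C`, which bonds change, and what barrier does each level of theory assign to the one saddle point?

Answer. N8-C2 forms. C4-C2 breaks, and N8-C3 breaks as well. In the reactant `C=[CH:2][CH:4](C)[C:3](=[O:9])[NH:8]C` the carbon C4 carries a methyl group, the vinyl carbon C2 and the amide carbon C3, and C3 in turn holds the oxygen O9 and the nitrogen N8 with its methyl group. The nitrogen therefore leaves C3 and takes up the vinyl carbon that C4 gives away. What is left of the carbon chain is `C[CH:4]=[C:3]=[O:9]`, in which C4-C3 rises to a double bond next to the carbonyl group. The nitrogen fragment with its vinyl group is `C=[CH:2][NH:8]C`.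

At the saddle point the atoms C2, C4, C3 and N8 form a four-membered ring of reacting atoms, with O9 outside it. The saddle point and the minima on both sides of it were optimised at B3LYP-D3(BJ)/def2-SVP in the gas phase, and every other level enters as a single point on those structures.

Two questions are open. How high is the barrier for an exchange of this kind through such a ring? And how far does the number differ among these levels for this one saddle point?

A convention is needed ahead of any energy: what follows is electronic energy at B3LYP-D3(BJ)/def2-SVP in the gas phase wherever nothing else is named, with each barrier counted from the minimum at the reactant end of the path.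

For the height of the barrier, keeping the structures of the saddle point and of the minima on both sides as B3LYP-D3(BJ)/def2-SVP gave them, the barrier in electronic energy above the minimum at the reactant end of the path in the gas phase is 85.8 kcal/mol at B3LYP-D3(BJ)/def2-SVP, 86.8 kcal/mol at B3LYP/def2-SVP and 86.5 kcal/mol at M06-2X/def2-TZVP.

The reaction energies come next, in the same order of levels. At the level of the geometry, the fragmentation into the two products has a 37.9 kcal/mol reaction energy in electronic energy between the minima at the two ends of the path at B3LYP-D3(BJ)/def2-SVP in the gas phase. The single points on the same end minima yield a 35.9 kcal/mol reaction energy in electronic energy between the minima at the two ends of the path at B3LYP/def2-SVP//B3LYP-D3(BJ)/def2-SVP in the gas phase. The remaining level assigns a 36.8 kcal/mol reaction energy in electronic energy between the minima at the two ends of the path at M06-2X/def2-TZVP//B3LYP-D3(BJ)/def2-SVP in the gas phase.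

Now the shifts of the barrier against the level of the geometry. For the level that leaves out the dispersion term, in electronic energy in the gas phase, the change from B3LYP-D3(BJ)/def2-SVP to B3LYP/def2-SVP//B3LYP-D3(BJ)/def2-SVP moves the barrier, counted from the minimum at the reactant end of the path, by 1.0 kcal/mol, which counts as about the same. For the remaining level, in electronic energy in the gas phase, the change from B3LYP-D3(BJ)/def2-SVP to M06-2X/def2-TZVP//B3LYP-D3(BJ)/def2-SVP moves the barrier, counted from the minimum at the reactant end of the path, by 0.7 kcal/mol, which counts as about the same.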